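Bonds to keep an eye on in `[CH:2]#[N+:7][NH-:1].C1CC[C:4](=[O:6])C1>>C1CC[C:4]2(C1)[NH:1][N:7]=[CH:2][O:6]2`: C2-O6, N1-C4, C2-N7 and O6-C4.

The step drawn here, read from left to right, is a 1,3-dipolar cycloaddition of a nitrile imine to a carbonyl group.

Note to self: read the two partners atom by atom. The nitrile imine, `[CH:2]#[N+:7][NH-:1]`, is a chain of three heavy atoms: C2, N7, N1. C2 carries one hydrogen and is triple-bonded to N7. N7 is the middle atom and bears the formal positive charge. N1 bears the formal negative charge and one hydrogen, and a single bond joins it to N7. Those two hydrogens are all the chain has; there are no other substituents on it.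

The other partner, `[O:6]=[C:4]1CCCC1`, is cyclopentanone: a ring of five carbons with C4 as the carbonyl carbon and O6 as its double-bonded oxygen. C4 has two ring methylene groups as neighbours, and the remaining two methylene groups complete the ring. None of these four carbons has a bond that changes.

Now the pairing. The two ends of the chain go to the two ends of the carbonyl group: C2 goes to O6 and N1 goes to C4. So C2-O6 forms and N1-C4 forms, which makes two new bonds. C2-N7 drops to a double bond, and O6-C4 drops to a single bond. The formal charges on N7 and N1 are gone from the drawing.

New in `[CH:2]1=[N:7][NH:1][C:4]2(CCCC2)[O:6]1` is a five-membered ring of C2, N7, N1, C4 and O6. C4 is now a spiro centre, shared with the carbocycle and bearing both N1 and O6. C2 bears O6 and its hydrogen, and N1 still has its hydrogen.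

Counted from the separated molecules: electronic energies, gas phase, geometries from B3LYP-D3(BJ)/def2-SVP throughout.

The barrier of this step: 12.4 kcal/mol at M06-2X/def2-TZVP; 10.3 kcal/mol at ωB97M-V/def2-TZVP; the move, -2.1 kcal/mol.

Of its class 44 steps are computed alike: for them that move has a median of -2.1 kcal/mol, and eight of ten lie between -2.9 kcal/mol and -1.5 kcal/mol: this step lies inside that span.

Add the class's median to a barrier at M06-2X/def2-TZVP: in eight of ten or more of these steps the sum lay within 0.8 kcal/mol of the barrier at ωB97M-V/def2-TZVP; on a next step of the class allow for as much.

For this step too the sum came within the allowance: 10.3 kcal/mol, 0.0 kcal/mol from its barrier at ωB97M-V/def2-TZVP; without the median added the miss is 2.1 kcal/mol; this step is one of the 44 steps counted.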